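The step under discussion is drawn as `C[c:2]1[cH:9][c:7](C)[nH][c:3]1O>>C[C:2]1=[CH:9][C:7]2(C)N[C:3]12O`, with a hydroxyl group on C3, a methyl group on each of C2 and C7, and a hydrogen on C9. In this step, as in every member of its class, a carbon-carbon bond forms, an aromatic carbon-carbon bond becomes a double bond, two aromatic carbon-carbon bonds become single bonds and two aromatic carbon-nitrogen bonds become single bonds; the members are steps that start from one molecule, all from two public data sets and recomputed here. Of a structure only the changing bonds, and which of them have an atom in common, decide on membership; 9 non-hydrogen atoms is the largest member's size. The reactant is a pyrrole, a five-membered aromatic ring of four carbons and one nitrogen, and its ring runs from C2 through C9, C7 and the nitrogen to C3 and back to C2. The nitrogen bears a hydrogen and stands between C3 and C7, which are one atom apart in the ring. The new bond C3-C7 forms across the ring and joins the two carbons that flank the nitrogen. C3-C2 drops to a single bond, C7-C9 drops to a single bond, and C2-C9 rises to a double bond. The product is a fused bicycle: C3, C7 and the nitrogen make up a three-membered ring, C3, C2, C9 and C7 make up a four-membered ring, and the two rings share the new bond C3-C7. C3 now bears the hydroxyl group, the nitrogen, C2 and C7, while C7 bears the methyl group, the nitrogen, C9 and C3. C2 bears its methyl group and C9 its hydrogen at the two ends of the double bond. The two barriers told here count from the minimum at the reactant end of the path; in this class one molecule passes through the saddle point; all at B3LYP-D3(BJ)/def2-SVP, geometries and harmonic frequencies too, as an ideal gas at 298.15 K and 1 atm. A Gibbs free energy of activation adds to the electronic barrier the changes in zero-point energy, thermal enthalpy and, times minus the temperature, entropy. This step's barrier: 98.5 kcal/mol in electronic energy, 96.9 kcal/mol in free energy; the correction is -1.6 kcal/mol. 58 of this class's steps give a median correction of -1.8 kcal/mol; their middle four fifths span -2.8 kcal/mol to -0.9 kcal/mol; the step told here lies inside that range. A margin of 1.0 kcal/mol around the electronic barrier less 1.8 kcal/mol took in at least four in five of these steps: keep it for a further step. Here: 98.5 kcal/mol less 1.8 kcal/mol leaves 96.7 kcal/mol, against 96.9 kcal/mol computed: 0.2 kcal/mol apart, inside the margin.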